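`CC[C@@H:8]([CH2:5]C(=O)C(F)(F)F)[O:6][C:9](SC)=[S:7]>>CC/[CH:8]=[CH:5]/C(=O)C(F)(F)F.CS[C:9](=[O:6])[SH:7]`

`CC[C@H:8]([CH2:5]C(F)(F)F)[O:6][C:9](SC)=[S:7]>>CC/[CH:8]=[CH:5]/C(F)(F)F.CS[C:9](=[O:6])[SH:7]`

Each of the two reactions drawn here, read from left to right, is a Chugaev elimination.

What stays the same in both reactions is the reacting core. Each substrate is a xanthate ester of a secondary alcohol: C8 bears an ethyl group, a hydrogen, C5 and O6, and O6 is joined to the thiocarbonyl carbon C9, which carries a methylsulfanyl group and the double-bonded sulfur S7. C5 is a methylene carbon, and one of its hydrogens is H5. In the step as drawn, the new H5-S7 bond forms, H5-C5 breaks and C8-O6 breaks. C5-C8 rises to a double bond, O6-C9 rises to a double bond, and C9-S7 drops to a single bond. At the transition state the reacting atoms form a ring of six atoms.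

The one group that is changed is the remaining substituent on C5, and it therefore sits directly on a reacting atom, the carbon that gives up H5. In the trifluoroacetyl member, C5 is bonded to the carbonyl carbon of a trifluoroacetyl group; in the trifluoromethyl member, it is bonded to the carbon of a trifluoromethyl group. The trifluoroacetyl member gives a trans enone, and the trifluoromethyl member gives a trans alkene bearing its group on C5. The second product of each member is a dithiocarbonate in which C9 carries the methylsulfanyl group, a double bond to O6, and S7 with H5 attached.

Either member's barrier starts from the reactant at its lowest located minimum; the barriers are given at B3LYP-D3(BJ)/def2-SVP, in the gas phase, all of them; the geometries come from B3LYP-D3(BJ)/def2-SVP for both kinds of energy, the harmonic frequencies from the same level; a gap is called only where it is larger than 1.0 kcal/mol; to get the zero-point-corrected energy, the harmonic vibrations' zero-point energy is added to the electronic energy.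

The barriers in electronic energy are 31.9 kcal/mol for the trifluoroacetyl member and 37.4 kcal/mol for the trifluoromethyl member; the gap is 5.5 kcal/mol, and the lower barrier is the trifluoroacetyl member's.

In the zero-point-corrected energy one finds a barrier of 26.8 kcal/mol for the trifluoroacetyl member and of 32.3 kcal/mol for the trifluoromethyl member; the gap is 5.5 kcal/mol, and the lower barrier is the trifluoroacetyl member's.

Between electronic energy and the zero-point-corrected energy the two barriers move by -5.1 kcal/mol (the trifluoroacetyl member) and -5.1 kcal/mol (the trifluoromethyl member): taken as the trifluoromethyl member's barrier less the trifluoroacetyl member's, the gap is +5.5 kcal/mol before the change and after, the same to the tenth.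

For the 119 pairs counted in this class, which 134 reactions make up, by size, the median move is 4.5 kcal/mol for a barrier and 0.3 kcal/mol for a gap, and eight gaps of ten move by 0.7 kcal/mol or less; of the 86 pairs whose gap is called in electronic energy, the order in the zero-point-corrected energy is the same in 79, the reverse in none and too close to call in 7; this pair is among those counted.

Turning to a further pair of the class, carry the gap over from electronic energy to the zero-point-corrected energy unchanged and allow 0.7 kcal/mol, which covers eight cases of ten; a barrier by itself moves by 4.5 kcal/mol in the median, at least twice as far as a gap (0.3 kcal/mol); how true the harmonic treatment is lies outside these numbers.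

This pair's own move of the gap, 0.0 kcal/mol, lies within the 0.7 kcal/mol that covers eight cases of ten; the order of the two holds, with the trifluoroacetyl member the lower in electronic energy as in the zero-point-corrected energy.

How often such an estimate holds was counted on some computed cases of the class; for further cases it may hold less often.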